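Notes to self: what "the barrier" of this one saddle point means. In `CS(=O)(=O)[C:6]([CH:3]=[CH2:9])=[CH2:8]` a methylsulfonyl group sits on C6, which is double-bonded to the terminal carbon C8 and single-bonded to C3; C3 in turn is double-bonded to the other terminal carbon, C9. In `C/[CH:5]=[CH:1]\[N+](=O)[O-]` the nitro group sits on C1 and a methyl group on C5, with C1 and C5 double-bonded and the two groups drawn cis. The product as drawn is `CS(=O)(=O)[C:6]1=[CH:3][CH2:9][C@H:1]([N+](=O)[O-])[C@H:5](C)[CH2:8]1`, a six-membered ring that still has the methylsulfonyl group on C6. C9-C1 forms and C8-C5 forms, so two new bonds close that ring. C3-C6 rises to a double bond, C9-C3 drops to a single bond, C6-C8 drops to a single bond and C1-C5 drops to a single bond.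

As drawn, from left to right, this step is a Diels-Alder reaction.

At the transition state the reacting atoms form a ring of six atoms, and the shape is endo, with the nitro group as the reference.

So when I write down "the barrier" of this step, which number do I mean? How high does the saddle point stand, what happens to that height when the kind of energy changes, and what happens when the level changes on the same geometries?

Energies are given in electronic energy at ωB97M-V/def2-TZVP//B3LYP-D3(BJ)/def2-SVP in the gas phase and a barrier is counted from the separated molecules, unless something else is named. The starting point in the calculation is a barrier of 17.0 kcal/mol above the separated molecules, in electronic energy at ωB97M-V/def2-TZVP//B3LYP-D3(BJ)/def2-SVP in the gas phase.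

Now up the ladder of energy kinds. Next comes a barrier of 18.9 kcal/mol above the separated molecules, in electronic energy with zero-point energy at ωB97M-V/def2-TZVP//B3LYP-D3(BJ)/def2-SVP in the gas phase. Taken as a shift against the bare number, at B3LYP-D3(BJ)/def2-SVP in the gas phase, electronic energy with zero-point energy in place of electronic energy raises the barrier, counted from the separated molecules, by 1.9 kcal/mol. The following rung is a barrier of 18.1 kcal/mol above the separated molecules, in enthalpy at ωB97M-V/def2-TZVP//B3LYP-D3(BJ)/def2-SVP in the gas phase. Then the ladder reaches a barrier of 32.9 kcal/mol above the separated molecules, in free energy (harmonic, 1 atm) at ωB97M-V/def2-TZVP//B3LYP-D3(BJ)/def2-SVP in the gas phase. As a shift, at B3LYP-D3(BJ)/def2-SVP in the gas phase, free energy (harmonic, 1 atm) in place of electronic energy raises the barrier, counted from the separated molecules, by 15.9 kcal/mol.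

The treatment of low modes after Grimme gives each vibration an entropy between that of a harmonic oscillator and that of a free rotor, closer to the rotor the softer the vibration, while zero-point energy and enthalpy stay harmonic. Applied to this saddle point, that treatment yields a barrier of 33.2 kcal/mol above the separated molecules, in free energy (low modes after Grimme, 1 atm) at ωB97M-V/def2-TZVP//B3LYP-D3(BJ)/def2-SVP in the gas phase.

The standard state is the remaining switch. On the harmonic side it gives a barrier of 31.0 kcal/mol above the separated molecules, in free energy (harmonic, 1 M) at ωB97M-V/def2-TZVP//B3LYP-D3(BJ)/def2-SVP in the gas phase. On the Grimme side the calculation has a barrier of 31.3 kcal/mol above the separated molecules, in free energy (low modes after Grimme, 1 M) at ωB97M-V/def2-TZVP//B3LYP-D3(BJ)/def2-SVP in the gas phase. As a shift, at B3LYP-D3(BJ)/def2-SVP in the gas phase, free energy (low modes after Grimme, 1 M) in place of electronic energy raises the barrier, counted from the separated molecules, by 14.3 kcal/mol.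

Now keep the structures and swap the level. On the geometries optimised at B3LYP-D3(BJ)/def2-SVP, the saddle point's and those of the minima on both sides, the barrier in electronic energy above the separated molecules in the gas phase comes to 9.7 kcal/mol at B3LYP-D3(BJ)/def2-SVP, 12.6 kcal/mol at M06-2X/6-31G(d), 16.1 kcal/mol at M06-2X/def2-TZVP and 17.0 kcal/mol at ωB97M-V/def2-TZVP. Taken against the geometry's own level, going from B3LYP-D3(BJ)/def2-SVP to M06-2X/6-31G(d)//B3LYP-D3(BJ)/def2-SVP, in electronic energy in the gas phase, raises the barrier, counted from the separated molecules, by 2.9 kcal/mol. For the other M06-2X entry, going from B3LYP-D3(BJ)/def2-SVP to M06-2X/def2-TZVP//B3LYP-D3(BJ)/def2-SVP, in electronic energy in the gas phase, raises the barrier, counted from the separated molecules, by 6.4 kcal/mol.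

That leaves the other end of the path, the ring itself. The step has a reaction energy that comes to -41.3 kcal/mol between the minima at the two ends of the path, in electronic energy at B3LYP-D3(BJ)/def2-SVP in the gas phase. It also has a reaction energy that comes to -46.6 kcal/mol between the minima at the two ends of the path, in electronic energy at ωB97M-V/def2-TZVP//B3LYP-D3(BJ)/def2-SVP in the gas phase.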